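`C[CH2:5][CH:2](O)[NH:8][CH:4](C)C`

Notes on the pair. In both members C4 carries H4, N8 and one methyl group. The methyl member, `C[CH2:5][CH:2](O)[NH:8][CH:4](C)C`, has a second methyl group on C4, and the vinyl member, `C=C[CH:4](C)[NH:8][CH:2](O)[CH2:5]C`, has a vinyl group there. C2 carries a hydroxyl group and the methylene carbon C5 of an ethyl group, and N8 bridges C2 and C4. The methyl member runs as `C[CH2:5][CH:2](O)[NH:8][CH:4](C)C>>C[C:4](C)=[NH+:8][CH-:2]O.C[CH3:5]`, and the vinyl member runs as `C=C[CH:4](C)[NH:8][CH:2](O)[CH2:5]C>>C=C/[C:4](C)=[NH+:8]\[CH-:2]O.C[CH3:5]`. Drawn this way, C2-C5 breaks, C4-H4 breaks and C5-H4 forms. Ethane leaves, and C4 ends up doubly bonded to a positively charged N8, with a formal negative charge on C2. The one change therefore sits directly on a reacting atom: C4 loses H4 and gets the new double bond.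

From the structures alone, the forecaster reasoned that the vinyl group should help in two ways. It expected C4-H4 to be allylic in the vinyl member and weaker for that, so that partly losing H4 would cost less. The forecaster thought the new double bond at C4 would come into conjugation with the vinyl group. It reasoned that any positive or radical-like character on C4 would spread over the allylic system. A second methyl group would offer only weaker stabilisation. The forecaster concluded that the vinyl member would have the lower barrier, and it guessed a size for that gap.

The level is ωB97M-V/def2-TZVP//B3LYP-D3(BJ)/def2-SVP in the gas phase and the energies are given in electronic energy, unless something else is named; a barrier is counted from the minimum at the reactant end of the path. On direction, the blind forecast that the vinyl member would have the lower barrier holds: the barrier in electronic energy above the minimum at the reactant end of the path at ωB97M-V/def2-TZVP//B3LYP-D3(BJ)/def2-SVP in the gas phase for the methyl member, 85.2 kcal/mol, is higher than that for the vinyl member, 82.5 kcal/mol. The blind forecast of 4.0 kcal/mol for the gap by which the vinyl member would lie below the other, both barriers taken in electronic energy above the minimum at the reactant end of the path at ωB97M-V/def2-TZVP//B3LYP-D3(BJ)/def2-SVP in the gas phase, came out 1.3 kcal/mol too large, which counts as a hit. Read from one member to the other, the barrier in electronic energy above the minimum at the reactant end of the path at ωB97M-V/def2-TZVP//B3LYP-D3(BJ)/def2-SVP in the gas phase of the methyl member lies 2.7 kcal/mol above that of the vinyl member.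

Now the transition states, bond by bond. Bond orders are Wiberg bond orders in the IAO basis, at B3LYP-D3(BJ)/def2-SVP. The varied group stands on C4. The bond to ask about then is C4-H4, with C5-H4, the other bond to the moving H4, beside it. In the vinyl member these two bonds can be read against each other: at the transition state of the vinyl member, C4-H4 and C5-H4 are about equally far along. For the methyl member, the breaking C2-C5 is set against C4-H4: at the transition state of the methyl member, C2-C5 is further along than C4-H4. Set side by side, the two members are about the same in the mean share of their change in bond order that the three forming and breaking bonds have made, the share of its change in bond order that C5-H4 has made, the share of its change in bond order that C2-C5 has made, the share of its change in bond order that C4-H4 has made and the synchronicity, all at the transition state. The transition state is central in both members.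

Where the step ends comes next: the reaction energy in electronic energy between the minima at the two ends of the path at ωB97M-V/def2-TZVP//B3LYP-D3(BJ)/def2-SVP in the gas phase for the methyl member, 53.2 kcal/mol, is higher than that for the vinyl member, 47.4 kcal/mol.

Two further barriers close these notes. The methyl member has a barrier for the methyl member of 75.7 kcal/mol in electronic energy above the minimum at the reactant end of the path at B3LYP-D3(BJ)/def2-SVP in the gas phase. The vinyl member has a barrier for the vinyl member of 72.8 kcal/mol in electronic energy above the minimum at the reactant end of the path at B3LYP-D3(BJ)/def2-SVP in the gas phase.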